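`CC[S@+:2]([CH2:3][CH3:5])[CH-:1]c1ccccc1`

A phenyl ring and one hydrogen sit on the ylide carbon C1, which bears the formal negative charge. Its neighbour S2 bears the formal positive charge and two ethyl groups. One of these ethyl groups is labelled: C3 is its methylene carbon, bonded to S2, and C5 is its methyl carbon, which carries H5. The step as drawn is `CC[S@+:2]([CH2:3][CH3:5])[CH-:1]c1ccccc1>>[CH2:5]=[CH2:3].CC[S:2][CH2:1]c1ccccc1`. The step drawn here, read from left to right, is an alpha',beta elimination of a free sulfonium ylide over five centres, the ylide carbon taking the beta hydrogen, giving an alkene and a sulfide. The left side is one molecule, the sulfonium ylide `CC[S+:2]([CH-:1]c1ccccc1)[CH2:3][CH3:5]`. The right side is two separate molecules, ethene `[CH2:5]=[CH2:3]` and the sulfide `CC[S:2][CH2:1]c1ccccc1`, which is ethyl benzyl sulfide. New on the product side is the bond H5-C1: H5 passes from C5 to C1, and C1 then carries two hydrogens beside the phenyl ring and S2. Gone are H5-C5 and C3-S2. C5-C3 rises to a double bond, and C5 and C3 are the two methylene ends of ethene. S2 carries one ethyl group and the benzyl group on the product side, with no formal charge on it or on C1. The geometries come from B3LYP-D3(BJ)/def2-SVP and stay the same at both levels; by reaction energy is meant the difference between the separate, relaxed molecules of the two sides; the energies are electronic, in the gas phase. The reaction energy of this step is -20.7 kcal/mol at B3LYP-D3(BJ)/def2-SVP, -20.8 kcal/mol at ωB97M-V/def2-TZVP: the reaction energy shifts by -0.1 kcal/mol. In this class, with 50 steps counted, the median shift is +3.0 kcal/mol and eight of ten fall between +0.4 kcal/mol and +4.4 kcal/mol; among those counted, this step lies under that span. For a further step of this class, the class's rule gives that step's reaction energy at ωB97M-V/def2-TZVP as the one at B3LYP-D3(BJ)/def2-SVP plus 3.0 kcal/mol, with a margin of 2.6 kcal/mol, that span's farthest reach from its median; the margin is on the shift between the two levels alone, not on how accurate either level is. On this step: -20.7 kcal/mol plus 3.0 kcal/mol gives -17.7 kcal/mol; the value computed at ωB97M-V/def2-TZVP is -20.8 kcal/mol; the two values lie 3.1 kcal/mol apart, outside the margin.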